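On the board we have `C[C@@H:4]1[CH:3]=[C:7](c2ccc(Cl)cc2)[CH2:1][S:9]1(=O)=O>>C/[CH:4]=[CH:3]/[C:7](c1ccc(Cl)cc1)=[CH2:1].O=[S:9]=O`. C4 carries a methyl group and is bonded to S9, C7 carries the chlorophenyl group, C1 is a methylene between C7 and S9, and S9 carries two oxygens. The ring of the reactant has five atoms. Reading across to the right side, C4-S9 breaks and C1-S9 breaks, C4-C3 rises to a double bond, C7-C1 rises to a double bond, and C3-C7 drops to a single bond.

As drawn, from left to right, this step is a cheletropic loss of sulfur dioxide from a 3-sulfolene to a diene.

The forecaster reasoned that the new pi bonds and the sulfur-oxygen bonds of the free gas would not fully repay the two carbon-sulfur bonds lost, so it expected the reaction energy to be positive. It expected conjugation of the new diene with the chloroaryl group and the methyl group on C4 to give the product some stabilization. At the saddle point the methyl group on C4 and the aryl group on C7 should help to stabilize developing allylic character, and the barrier should come down from that of the unsubstituted parent.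

One convention before we write any energy on the board: unless something else is named, an energy here is an electronic energy at ωB97M-V/def2-TZVP on geometries from B3LYP-D3(BJ)/def2-SVP in the gas phase, and a barrier is counted from the reactant at its lowest located minimum. For the climb to the saddle point, the calculation gives a barrier in electronic energy above the reactant at its lowest located minimum at ωB97M-V/def2-TZVP//B3LYP-D3(BJ)/def2-SVP in the gas phase that comes to 32.4 kcal/mol. The blind forecast of 31.0 kcal/mol for the barrier in electronic energy above the reactant at its lowest located minimum at ωB97M-V/def2-TZVP//B3LYP-D3(BJ)/def2-SVP in the gas phase lies 1.4 kcal/mol under the calculated value and counts as a hit. For the overall step we find a reaction energy in electronic energy between the separate, relaxed molecules of the two sides at ωB97M-V/def2-TZVP//B3LYP-D3(BJ)/def2-SVP in the gas phase that comes to 18.1 kcal/mol. On that overall energy, the blind forecast of 12.0 kcal/mol for the reaction energy in electronic energy between the separate, relaxed molecules of the two sides at ωB97M-V/def2-TZVP//B3LYP-D3(BJ)/def2-SVP in the gas phase lies 6.1 kcal/mol under the calculated value.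

Now let us return to the barrier and change the kind of energy. With zero-point energy included, we arrive at a barrier in electronic energy with zero-point energy above the reactant at its lowest located minimum at ωB97M-V/def2-TZVP//B3LYP-D3(BJ)/def2-SVP in the gas phase that comes to 30.3 kcal/mol. The enthalpy of activation is the difference in enthalpy between the saddle point and the reactant, with the zero-point and thermal energy of both included. Here the calculation puts a barrier in enthalpy above the reactant at its lowest located minimum at ωB97M-V/def2-TZVP//B3LYP-D3(BJ)/def2-SVP in the gas phase that comes to 30.6 kcal/mol. Next on the board comes a barrier in free energy (harmonic, 1 atm) above the reactant at its lowest located minimum at ωB97M-V/def2-TZVP//B3LYP-D3(BJ)/def2-SVP in the gas phase that comes to 29.9 kcal/mol. Treating the low modes differently, we write a barrier in free energy (low modes after Grimme, 1 atm) above the reactant at its lowest located minimum at ωB97M-V/def2-TZVP//B3LYP-D3(BJ)/def2-SVP in the gas phase that comes to 29.8 kcal/mol. Changing the standard state brings us to a barrier in free energy (harmonic, 1 M) above the reactant at its lowest located minimum at ωB97M-V/def2-TZVP//B3LYP-D3(BJ)/def2-SVP in the gas phase that comes to 29.9 kcal/mol. With the low modes treated in that same way, we reach a barrier in free energy (low modes after Grimme, 1 M) above the reactant at its lowest located minimum at ωB97M-V/def2-TZVP//B3LYP-D3(BJ)/def2-SVP in the gas phase that comes to 29.8 kcal/mol.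

We turn to the level of theory, where keeping the structures of the saddle point and of the minima on both sides as B3LYP-D3(BJ)/def2-SVP gave them, the barrier in electronic energy above the reactant at its lowest located minimum in the gas phase is 19.3 kcal/mol at B3LYP-D3(BJ)/def2-SVP, 23.3 kcal/mol at B3LYP-D3(BJ)/def2-TZVP, 30.2 kcal/mol at PBE0-D3(BJ)/def2-TZVP, 31.8 kcal/mol at ωB97X-D/def2-TZVP and 32.4 kcal/mol at ωB97M-V/def2-TZVP. Going from B3LYP-D3(BJ)/def2-SVP to B3LYP-D3(BJ)/def2-TZVP//B3LYP-D3(BJ)/def2-SVP, in electronic energy in the gas phase, raises the barrier, counted from the reactant at its lowest located minimum, by 4.0 kcal/mol. Next, going from B3LYP-D3(BJ)/def2-SVP to PBE0-D3(BJ)/def2-TZVP//B3LYP-D3(BJ)/def2-SVP, in electronic energy in the gas phase, raises the barrier, counted from the reactant at its lowest located minimum, by 10.9 kcal/mol. And going from B3LYP-D3(BJ)/def2-SVP to ωB97X-D/def2-TZVP//B3LYP-D3(BJ)/def2-SVP, in electronic energy in the gas phase, raises the barrier, counted from the reactant at its lowest located minimum, by 12.4 kcal/mol.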